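`C[C:2](C)=[N+:5]=[N-:4].CS/[CH:9]=[CH:3]/C>>CS[C@@H:9]1[C:2](C)(C)[N:5]=[N:4][C@H:3]1C`

`C[C:2](C)=[N+:5]=[N-:4].C/[CH:9]=[CH:3]/C>>C[C:2]1(C)[N:5]=[N:4][C@H:3](C)[C@H:9]1C`

One class holds both reactions shown: taken from left to right as drawn, either one is a 1,3-dipolar cycloaddition of a diazo compound to an alkene.

The methylthio member and the methyl member have the same diazo compound on the left-hand side: C2 carries two methyl groups and a double bond to N5, and N5 is doubly bonded to the terminal N4, with a formal positive charge on N5 and a formal negative charge on N4. The other molecule on the left-hand side of each member is an alkene with a C9-C3 double bond, and C3 carries a methyl group. Each right-hand side is one molecule, a ring of five atoms in the sequence C2, N5, N4, C3, C9. Two bonds stand there that the left-hand side lacks: C2-C9 and N4-C3 form. No bond is lost outright: C2-N5 drops to a single bond, C9-C3 drops to a single bond, and the formal charges on N5 and N4 are gone. The one group that differs stands on C9: the methylthio member has a methylthio group there, attached through sulfur, and the methyl member has a methyl group. On both sides the group is bonded directly to an atom whose bonds change: to the alkene carbon C9 on the left, and to the ring carbon C9 on the right.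

One definition serves both members: right-hand side less left-hand side, taken between the separate, relaxed molecules of the two sides; reactants and products keep the structures optimised at B3LYP-D3(BJ)/def2-SVP, where their harmonic frequencies are computed as well; what is compared throughout is the reaction energy at B3LYP-D3(BJ)/def2-SVP in the gas phase; two reaction energies within 1.0 kcal/mol of each other are too close to call; otherwise the more negative one is named as the lower; a molecule's zero-point-corrected energy takes in, beside the electronic energy, the energy that its harmonic vibrations keep at absolute zero. The methylthio member's reaction energy in electronic energy amounts to -34.0 kcal/mol, the methyl member's to -35.2 kcal/mol; the methyl member's reaction energy is the lower of the two, by 1.2 kcal/mol. For the reaction energy in the zero-point-corrected energy the calculation returns -29.5 kcal/mol for the methylthio member and -30.1 kcal/mol for the methyl member: a difference of 0.6 kcal/mol, too close to call. The methyl member's reaction energy less the methylthio member's equals the energy of an exchange on paper, in which the methyl member's reaction runs forwards and the methylthio member's backwards. The step from electronic energy to the zero-point-corrected energy changes the reaction energy of the methylthio member by +4.5 kcal/mol and that of the methyl member by +5.1 kcal/mol; that takes the difference from -1.2 kcal/mol to -0.6 kcal/mol: a change of 0.6 kcal/mol. For 134 counted pairs from 154 reactions of the class, a pair's difference changes by a median of 0.2 kcal/mol, against 5.4 kcal/mol for a reaction energy alone, both as sizes; in eight pairs out of ten the change is 0.4 kcal/mol or less; ranking is possible in electronic energy for 94 pairs: in the zero-point-corrected energy the ranking comes out the same in 89, opposite in none, too close to call in 5; this pair is one of the pairs counted for the class. Looking ahead to the next pair of this class, the difference in electronic energy is kept as the estimate in the zero-point-corrected energy, with 0.4 kcal/mol either way covering eight cases out of ten; the ranking is kept in 89 of 94 ranked pairs; one reaction energy alone shifts by 5.4 kcal/mol in the median, at least double the 0.2 kcal/mol of a difference; agreement between the two settings is counted; the accuracy of the harmonic treatment is a separate matter. The rule, applied to this pair, misses by 0.6 kcal/mol, outside the 0.4 kcal/mol allowed; the ranking that can be given in electronic energy, with the methyl member lower, is too close to call in the zero-point-corrected energy.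

How often such an estimate holds was counted on some computed cases of the class; for further cases it may hold less often.

B3LYP-D3(BJ)/def2-SVP puts the electronic reaction energies too high: on the same geometries ωB97M-V/def2-TZVP gives -41.5 kcal/mol for the methylthio member and -42.9 kcal/mol for the methyl member.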